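Bonds to make and bonds to break, atom by atom, are what you want from this step: `COC(OC)/[C:5](=[CH:8]/[CH:6]=[CH2:3])[CH:9]=[CH2:7]>>COC(OC)[C:5]1=[CH:9][CH2:7][CH2:3][CH:6]=[CH:8]1`. As drawn, from left to right, this step is a 6 pi electrocyclic ring closure. Which bond has to be made? C3-C7 forms, and that is the one new bond of the step. Which bond has to be broken? Go through the labels and you find that every atom stays joined to its neighbours, so nothing breaks outright: the remaining changes are changes of bond order along one chain.

Take the reactant, `[CH2:3]=[CH:6]/[CH:8]=[C:5](\[CH:9]=[CH2:7])C(OC)OC`. Read it from end to end and you have six carbons in a row: C3, C6, C8, C5, C9, C7. Three double bonds sit in that chain, C3-C6, C8-C5 and C9-C7, with the single bonds C6-C8 and C5-C9 between them, and so the molecule is a triene. What sits at these atoms? C3 and C7 are the two ends of the chain, each a methylene end with two hydrogens. C6, C8 and C9 each bear one hydrogen. C5 bears none; its third substituent is the dimethoxymethyl group, a carbon with one hydrogen and two methoxy groups, and that group keeps all of its bonds in this step.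

What becomes of the chain? C3-C6, C8-C5 and C9-C7 each drop to a single bond, while C6-C8 and C5-C9 each rise to a double bond. The product, `COC(OC)[C:5]1=[CH:9][CH2:7][CH2:3][CH:6]=[CH:8]1`, has what the reactant lacks: a six-membered carbon ring, with C3 and C7 as neighbouring methylene carbons, and the dimethoxymethyl group now on the ring atom C5.

Geometries from B3LYP-D3(BJ)/def2-SVP; on them electronic energies in the gas phase, barriers from the reactant at its lowest located minimum. This step's barrier reads 25.8 kcal/mol at B3LYP-D3(BJ)/def2-SVP and 27.1 kcal/mol at B3LYP-D3(BJ)/def2-TZVP, a move by +1.3 kcal/mol. Of its class 171 steps are computed alike: for them that move has a median of +0.6 kcal/mol, and eight of ten lie between +0.1 kcal/mol and +1.0 kcal/mol: this step lies over the upper end of that span. The barrier at B3LYP-D3(BJ)/def2-SVP with the class's median added came within 0.5 kcal/mol of the barrier at B3LYP-D3(BJ)/def2-TZVP in eight of ten or more of these steps: allow for as much on a next step of the class. For this step the sum is 26.4 kcal/mol and the barrier at B3LYP-D3(BJ)/def2-TZVP 27.1 kcal/mol: 0.7 kcal/mol apart, outside the allowance.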